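What does this step make of its two molecules, bond by bond? In `[cH:8]1[cH:10][n:5][n:2][cH:11][n:6]1`, each of the reacting carbons C10 and C11 carries one hydrogen; C10 stands between N5 and C8, and C11 stands between N2 and N6. In `CS[C:7](C)=[CH2:1]`, C1 is a methylene end, and C7 carries a methyl group and a methylthio group. The product side is `CS[C@:7]1(C)[C@@H:11]2[N:2]=[N:5][C@@H:10]([CH:8]=[N:6]2)[CH2:1]1`. The step drawn here, read from left to right, is a Diels-Alder reaction of an azine with an alkene.

The azine is a six-membered ring of three carbons and three nitrogens. The alkene is an open chain whose double bond joins C1 and C7. The product is one bicyclic molecule in which three bridges, each of two atoms, link C10 and C11: N5 and N2, C8 and N6, C1 and C7. Two new bonds stand on the product side: C10-C1 and C11-C7. As drawn, the step breaks no bond outright. C1-C7 drops to a single bond. In the former azine ring, C10-N5 drops to a single bond, N2-C11 drops to a single bond, C8-C10 drops to a single bond and C11-N6 drops to a single bond. N5-N2 rises to a double bond, and C8-N6 rises to a double bond.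

Each reaction energy is taken between the separate, relaxed molecules of the two sides; electronic energies in the gas phase are used throughout; one set of geometries, optimised at B3LYP-D3(BJ)/def2-SVP, serves both levels. From M06-2X/def2-TZVP to ωB97M-V/def2-TZVP this step's reaction energy goes from -11.1 kcal/mol to -14.3 kcal/mol; the shift is -3.2 kcal/mol. Within the class, over 586 counted steps, the shift has a median of -3.1 kcal/mol, eight of ten from -3.7 kcal/mol to -2.6 kcal/mol; among those counted, this step lies inside that span. With a further step of this class in hand, the estimate of the reaction energy at ωB97M-V/def2-TZVP is the value at M06-2X/def2-TZVP less 3.1 kcal/mol, usually to within 0.6 kcal/mol (how far the span above reaches from its median); the margin is on the shift between the two levels alone, not on how accurate either level is. This step by the rule: -11.1 kcal/mol less 3.1 kcal/mol comes to -14.2 kcal/mol; at ωB97M-V/def2-TZVP the calculation gives -14.3 kcal/mol; the difference, 0.1 kcal/mol, is inside the margin.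

How often such an estimate holds was counted on some computed cases of the class; for further cases it may hold less often.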